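`N[C:2](=O)[CH3:5].N/[N:1]=[CH:3]\O`

C5-C3, C2-N1, C5-C2 and C3-N1 are the bonds in play in `N[C:2](=O)[CH3:5].N/[N:1]=[CH:3]\O>>N[N:1]([C:2](N)=O)[CH:3](O)[CH3:5]`. In this step a carbon-carbon bond forms, a carbon-nitrogen bond forms, a carbon-carbon bond breaks and a carbon-nitrogen double bond becomes a single bond; the steps of its class, steps that start from two molecules, taken from a public data set and computed anew, all share this pattern of bonds between the same elements. For the class it counts which bonds change and which of them share an atom, nothing else in the molecules; no member has more than 10 non-hydrogen atoms.

What are the two molecules? The first is acetamide. C2 is its carbonyl carbon, bearing the doubly bonded oxygen and an amino group, and C5 is its methyl carbon, attached to C2. The second is an open chain of two nitrogens and one carbon: N1 bears an amino group and is doubly bonded to C3, and C3 bears a hydroxyl group and one hydrogen.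

Which bonds change, and how? C5-C2 breaks, and the methyl group leaves the carbonyl carbon. C5-C3 forms, placing that methyl group on the carbon with the hydroxyl group. C2-N1 forms, and C3-N1 drops to a single bond. At the saddle point, the reacting atoms C2, C5, C3 and N1 form a ring of four atoms.

What is new in the product? C3 now bears the methyl group beside its hydroxyl group and hydrogen, N1 has C2 as a third neighbour, and C2 has a nitrogen on each side of its carbonyl group.

Gas phase, electronic energies, barriers from the separated molecules; the geometries come from B3LYP-D3(BJ)/def2-SVP. 77.9 kcal/mol at M06-2X/def2-TZVP, 77.3 kcal/mol at ωB97M-V/def2-TZVP: this step's barrier moves by -0.6 kcal/mol between the two. The 44 steps of its class computed alike show +0.6 kcal/mol in the median for that change, eight of ten between -0.8 kcal/mol and +1.2 kcal/mol: this step lies inside that span. Here the allowance outweighs the class's median move, +0.6 kcal/mol; take the barrier at M06-2X/def2-TZVP of a next step computed alike and add the median of its class; the barrier at ωB97M-V/def2-TZVP should lie within 1.4 kcal/mol of that: it held in eight of ten or more of these steps. Left as it stands, this step's 77.9 kcal/mol at M06-2X/def2-TZVP lies 0.6 kcal/mol from its barrier at ωB97M-V/def2-TZVP; the class's median added gives a sum of 78.5 kcal/mol, 1.2 kcal/mol away: within the allowance; here the barrier at M06-2X/def2-TZVP taken as it is lies nearer than the sum. This step belongs to the 44 steps counted.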